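Two bonds have to be made in `COC(=O)[C:3](C)=[N+:9]=[N-:7].COC[CH:8]=[S:1]>>COC[C@H:8]1[N:7]=[N:9][C@@:3](C)(C(=O)OC)[S:1]1`: C3-S1 and N7-C8. As drawn, from left to right, this step is a 1,3-dipolar cycloaddition of a diazo compound to a thiocarbonyl group. Each new bond joins one molecule to the other: C3-S1 closes between the diazo carbon and the sulfur of the thiocarbonyl group, and N7-C8 closes between the terminal nitrogen and the thiocarbonyl carbon. No bond of the drawing breaks outright. S1-C8, double in the thiocarbonyl group, drops to a single bond in the ring, and C3-N9 drops to a single bond as well. N9 and N7 stay joined, and their link is drawn double on both sides of the arrow. The formal charges on N9 and N7 in the diazo compound are absent from the drawn product.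

C3 carries a methyl group and an ester group in the diazo compound and keeps both; in the product it has four single bonds, to the methyl carbon, the ester carbon, N9 and S1. C8 carries a hydrogen and a methoxymethyl group and keeps both too. The product is a ring of five atoms, S1, C8, N7, N9 and C3, in that order around it. C3 and C8 are stereocentres as drawn.

The drawing leaves open how the two new bonds share the work and how high the path climbs. Those are matters for the calculation. Throughout, energies are given in electronic energy at B3LYP-D3(BJ)/def2-SVP in the gas phase and a barrier is counted from the complex of the two partners, unless something else is named. In the same way, bond orders are Wiberg bond orders in the IAO basis.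

In the calculation, the pair to look at is C3-S1 and N7-C8: once 27% of the stretch of the path in which the bonds change lies behind, the electronic energy at B3LYP-D3(BJ)/def2-SVP in the gas phase has come to 6.6 kcal/mol above the complex of the two partners; C3-S1 measures 2.62 Å (bond order 0.15), N7-C8 measures 2.38 Å (0.18). Where does the transition state lie? The transition state is reached at 44% of the stretch of the path in which the bonds change. The calculation arrives there at a barrier of 8.7 kcal/mol above the complex of the two partners, in electronic energy at B3LYP-D3(BJ)/def2-SVP in the gas phase. The same saddle point carries a barrier of 10.1 kcal/mol above the complex of the two partners, in electronic energy at ωB97M-V/def2-TZVP//B3LYP-D3(BJ)/def2-SVP in the gas phase. How far have the two forming bonds come in order there? At the transition state the two forming bonds stand, on average, at 33% of their change in bond order; under 40% counts as early and over 60% as late, so it is early; the per cent of the stretch measures something else, the place on the way.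

Do C3-S1 and N7-C8 change together or one after the other? Along the path N7-C8 and C3-S1 change together. N7-C8 reaches half of its change at 56% of the stretch of the path in which the bonds change, and C3-S1 reaches half of its change at 57% of that stretch. The path has a single stage.

On the descent, the atoms to look at are again C3 and S1, N7 and C8: once 97% of the stretch of the path in which the bonds change lies behind, the electronic energy at B3LYP-D3(BJ)/def2-SVP in the gas phase has come to 15.6 kcal/mol below the complex of the two partners; C3-S1 measures 2.01 Å (bond order 0.85), N7-C8 measures 1.52 Å (0.96). From the point at 97% of that stretch the energy has 5.0 kcal/mol yet to fall to the minimum at the product end of the path. The calculation gives a -20.6 kcal/mol reaction energy between the minima at the two ends of the path, in electronic energy at B3LYP-D3(BJ)/def2-SVP in the gas phase. On the same geometries the more reliable ωB97M-V/def2-TZVP gives this step a reaction energy of -28.0 kcal/mol.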